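`CC(C)Oc1ccc[c:9]([O:7][C:1](C)=[S:5])c1`

On the left-hand side, ring carbon C9 carries O7, O7 is bonded to C1, and C1 bears a methyl group and a double bond to S5: `CC(C)Oc1ccc[c:9]([O:7][C:1](C)=[S:5])c1`. On the right-hand side, ring carbon C9 carries S5, S5 is bonded to C1, and C1 bears a methyl group and a double bond to O7: `CC(C)Oc1ccc[c:9]([S:5][C:1](C)=[O:7])c1`. The step drawn here, read from left to right, is a 1,3 shift of an aryl group from oxygen to sulfur in O-aryl thiono compounds.

The left-hand molecule is an aryl ester of thioacetic acid, tied to the benzene ring through oxygen. The right-hand molecule is an aryl thioester of acetic acid, tied to the benzene ring through sulfur. Each ring has two substituents, and the ring carbon with the isopropyl ether oxygen stands meta to C9, with one ring carbon between them. Both ring neighbours of C9 carry hydrogen. C1 stands between O7 and S5 on both sides of the drawing. On the product side, C9-S5 is the new bond, and C9-O7 is lost. O7-C1 rises to a double bond. C1-S5 drops to a single bond.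

One set of geometries, optimised at B3LYP-D3(BJ)/def2-SVP, serves both levels; each reaction energy is taken between the reactant and the product, each at its lowest located minimum; all energies are electronic energies in the gas phase. For this step the calculation gives a reaction energy of -12.1 kcal/mol at B3LYP-D3(BJ)/def2-SVP and of -12.8 kcal/mol at ωB97M-V/def2-TZVP: the reaction energy shifts by -0.7 kcal/mol. Over 253 counted steps of this class, the shift has a median of -1.4 kcal/mol, eight of ten from -1.9 kcal/mol to -1.0 kcal/mol; among those counted, this step lies over that span. Given a further step of the class, its reaction energy at B3LYP-D3(BJ)/def2-SVP less 1.4 kcal/mol stands for the one at ωB97M-V/def2-TZVP, with a margin of 0.5 kcal/mol, that span's farthest reach from its median; the margin is on the shift between the two levels alone, not on how accurate either level is. On this step: -12.1 kcal/mol less 1.4 kcal/mol gives -13.5 kcal/mol, where ωB97M-V/def2-TZVP gives -12.8 kcal/mol, 0.7 kcal/mol away, outside the margin; without the median shift the gap is the same, 0.7 kcal/mol.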